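What can be said before any calculation? Only what is drawn, and that deserves a slow reading. In `CC(=O)/[CH:8]=[N+:4](/C)[O-:7]` an acetyl group and a hydrogen sit on C8, and C8 is double-bonded to N4. N4 carries a methyl group and a formal positive charge, and O7 on N4 carries a formal negative charge. In `C[C:5]#[C:2]c1ccoc1` the triple bond joins C5 and C2. A methyl group sits on C5, and a furan ring sits on C2, attached through one of its ring carbons.

Which bonds have to form? C8 and O7 are the two ends of the chain through N4, and each must find one carbon of the triple bond. Two pairings exist. Path 2 is drawn as `CC(=O)/[CH:8]=[N+:4](/C)[O-:7].C[C:5]#[C:2]c1ccoc1>>CC(=O)[C@H:8]1[N:4](C)[O:7][C:5](C)=[C:2]1c1ccoc1`: C8-C2 forms and O7-C5 forms, leading to `CC(=O)[C@@H:8]1[C:2](c2ccoc2)=[C:5](C)[O:7][N:4]1C`, with the furan ring on the carbon bonded to C8. Path 1 is drawn as `CC(=O)/[CH:8]=[N+:4](/C)[O-:7].C[C:5]#[C:2]c1ccoc1>>CC(=O)[C@@H:8]1[N:4](C)[O:7][C:2](c2ccoc2)=[C:5]1C`: C8-C5 forms and O7-C2 forms, leading to `CC(=O)[C@H:8]1[C:5](C)=[C:2](c2ccoc2)[O:7][N:4]1C`, with the furan ring on the carbon bonded to O7. On either path C8-N4 drops to a single bond, C2-C5 drops from a triple to a double bond, and a ring of five atoms closes.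

What would one expect from the structures alone? The forecaster reasoned that the acetyl group on C8 would make this unit the electron-poor partner and that the furan ring would make the alkyne the electron-rich one. It reasoned that the donor orbital should be largest on C5 and that C8 should pair with C5 and O7 with C2. The forecaster argued that the furan ring would get in the way of the acetyl group on path 2. It thought that the furan ring could stabilize the positive character building up on path 1. The forecaster expected that path 1 would have the lower barrier.

The level is ωB97M-V/def2-TZVP//B3LYP-D3(BJ)/def2-SVP in the gas phase, the energies are given in electronic energy and a barrier is counted from the separated molecules, unless something else is named. As to the two barriers, the blind forecast that path 1 would have the lower barrier does not hold: the barrier in electronic energy above the separated molecules at ωB97M-V/def2-TZVP//B3LYP-D3(BJ)/def2-SVP in the gas phase on path 2, 12.2 kcal/mol, and that on path 1, 11.6 kcal/mol, are about the same.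

What lies behind those two numbers? Each path passes a saddle point, and its geometry can be inspected. On path 2 the optimised structure has C8-C2 at 2.24 Å and O7-C5 at 2.07 Å at the transition state of path 2. On path 1 the corresponding structure has C8-C5 at 2.18 Å and O7-C2 at 2.11 Å at the transition state of path 1. The reacting atoms form a ring of five atoms in both transition states, and in both the acetyl carbonyl group is s-trans to the reacting C8-N4 double bond.

What do such distances mean as progress? Bond orders are the measure to consult. The bond orders are of Wiberg's kind, in the IAO basis, at B3LYP-D3(BJ)/def2-SVP. Where do the saddle points stand on the way from reactants to products? The transition state is early in both paths. How do the two new bonds share the change on path 2? At the transition state of path 2, C8-C2 and O7-C5 are about equally far along. Set side by side, the two paths are about the same in the mean share of their change in bond order that the two forming bonds have made and the synchronicity, all at the transition state.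

How wide is the gap between the barriers? The barrier in electronic energy above the separated molecules at ωB97M-V/def2-TZVP//B3LYP-D3(BJ)/def2-SVP in the gas phase of path 1 and that of path 2 lie 0.6 kcal/mol apart, which counts as about the same. Can a path be named from that gap? Path 1 and path 2 lie too close to name a winner.

What of the two products? The reaction energy in electronic energy between the separate, relaxed molecules of the two sides at ωB97M-V/def2-TZVP//B3LYP-D3(BJ)/def2-SVP in the gas phase on path 1, -49.2 kcal/mol, is higher than that on path 2, -51.3 kcal/mol. One more pair of barriers is available from the geometry optimisation itself. The barrier in electronic energy above the separated molecules at B3LYP-D3(BJ)/def2-SVP in the gas phase on path 2, 7.7 kcal/mol, and that on path 1, 7.3 kcal/mol, are about the same.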